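`N[O:14][CH3:11]` and `C[C:8](C)=[CH2:5]` go into the first reaction. `[H]/[N:7]=[C:13](\[CH:2]=[C:10](\N)[C:9](N)=[O:15])[CH2:3]O` goes into the second reaction. I read these the way I read any scheme: atoms on the page, then what the arrow does to them.

Take the first pair. The oxygen compound is three heavy atoms in a row: a methyl carbon, C11, on the oxygen O14, and an amino group on the other side of that oxygen. Its partner is a plain alkene, with a methylene end, C5, double-bonded to C8, and two methyl groups on C8. It has no nitrogen and no oxygen anywhere.

The product of the first reaction is `C[C:8](C)([CH2:5][O:14]N)[CH3:11]`. Every atom of both partners ends up in that one molecule, and nothing is left over. Going through the scheme with a pencil, C11-C8 forms and O14-C5 forms, while C11-O14 breaks. C8-C5 drops to a single bond. The carbon-oxygen bond of the partner has been split across the alkene, with the methyl carbon going to one end and the oxygen to the other. C8 now has four carbon neighbours: its two original methyl groups, C11 and C5. C5 is a methylene group between C8 and O14, and the amino group stays on O14. The product has no double bond anywhere. At the saddle point the reacting atoms form a ring of four atoms: C11, O14, C5 and C8.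

Turn to the second reaction. Its one molecule is an open chain with several groups on it. In the middle sits C13, which has a double bond to N7, an imine nitrogen bearing a hydrogen. C13 also carries a hydroxymethyl group through C3, and it is joined to C2. C2 is double-bonded to C10. C10 bears an amino group and the amide carbon C9, and C9 has an amino group of its own and a double bond to O15.

The product of the second reaction is `N[C:9]1([CH2:3]O)[O:15][C:10]1(N)[CH:2]=[C:13]=[NH:7]`, again one molecule holding every atom that went in. Here C3-C9 forms and C10-O15 forms, while C3-C13 breaks. C13-C2 rises to a double bond, C10-C2 drops to a single bond, and C9-O15 drops to a single bond. The hydroxymethyl group has moved from C13 to C9, and the amide oxygen now bridges C9 and C10. Those three atoms make a three-membered ring. C9 and C10 each keep their amino group. C13 ends with a double bond on each side, one to C2 and one to N7, so a run of two double bonds hangs off the ring at C10. The amide group is gone. At the saddle point six of the seven labelled atoms form a ring, and a bond that changes only in its computed order, not in the drawing, lies outside it.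

Side by side, the two schemes share some features. In each, a carbon group leaves the atom that held it and ends up on a new carbon, and in each an oxygen picks up a new carbon partner. Each has two bonds forming and one breaking. The contrasts are just as plain. The first product is an open molecule with no ring, and the second holds a three-membered ring. The first has one nitrogen and one oxygen, the second three nitrogens and two oxygens. The ring of reacting atoms has four members in the first reaction and six in the second.

Counting what goes in, the first reaction starts from two molecules, the second reaction from one; in neither is a hydrogen among the atoms whose bonds form or break.

The first reaction's barriers are counted from the separated molecules, the second's from the minimum at the reactant end of the path; all stand at ωB97M-V/def2-TZVP on geometries from B3LYP-D3(BJ)/def2-SVP in the gas phase. Temperature 298.15 K; zero-point and thermal terms from a frequency calculation at B3LYP-D3(BJ)/def2-SVP. Now for what the calculation makes of the alkene with its partner, and of the open chain.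

The first reaction's barrier in kcal/mol: electronic energy 78.8; with zero-point energy 77.7; enthalpy 77.4; free energy (harmonic, 1 atm) 88.8; free energy (low modes after Grimme, 1 M) 87.4. From electronic energy to free energy, the second reaction's barrier in kcal/mol reads 93.8 (electronic energy), 89.4 (zero-point energy added), 89.6 (enthalpy), 90.1 (free energy, harmonic, 1 atm), 89.6 (free energy, low modes after Grimme, 1 M).

The first scheme has two molecules on the left of the arrow and the second has one. From 1 atm to 1 M: the first reaction's free-energy barrier, in which two molecules become one saddle point, falls by 1.9 kcal/mol at 298.15 K (RT ln 24.46); the second reaction's, in which one species goes in, stays as it is. The low modes' treatment after Grimme moves the first reaction's barrier by +0.5 and the second's by -0.5 kcal/mol in the last step, apart from the standard state.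

Set the two schemes side by side, and in the calculation zero-point energy shifts the second reaction's barrier by -4.4 and the first reaction's by -1.1 kcal/mol; 3.3 kcal/mol lies between the two steps, and the lower one is the second reaction's. Between the methyl shift on to the alkene and the hydroxymethyl shift along the chain, the second reaction's barrier is the higher in both: by 15.0 kcal/mol in electronic energy and by 2.2 kcal/mol in free energy (low modes after Grimme, 1 M), a gap narrower by 12.8 kcal/mol.

One scheme joins an alkene and a small oxygen compound into one open molecule, and the other reshapes a single chain around a three-membered ring. Counted as the first reaction's barrier less the second's, the gap goes from -15.0 kcal/mol in electronic energy to -2.2 kcal/mol in free energy (low modes after Grimme, 1 M); of this change by +12.8 kcal/mol, zero-point energy gives +3.3, the step to enthalpy -0.5, the step to free energy +10.9 and the last step -0.9 kcal/mol. No step moves the gap as far as the step to free energy; the step to free energy and the last step pull against each other.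

Looking again at the two partners and the lone chain, from enthalpy to free energy (harmonic, 1 atm) the first reaction's barrier shifts by +11.4 and the second reaction's by +0.5 kcal/mol; 10.9 kcal/mol lies between the two steps, and the higher one is the first reaction's.

Alkene and oxygen compound are one structure at the saddle point, held in the ring of four atoms. Of the first reaction's step of +11.4 kcal/mol from enthalpy to free energy (harmonic, 1 atm), translation gives +10.6, rotation +5.0, the vibrations -4.2 kcal/mol. The open chain is one molecule on the left of the arrow and is still one structure at its saddle point. The second reaction: translation 0.0, rotation +0.1, vibrations +0.4 kcal/mol: together the step of +0.5 kcal/mol from enthalpy to free energy (harmonic, 1 atm).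

For the pair of partners and for the single chain, of the two steps from enthalpy to free energy, the motion of whole molecules (translation and rotation) gives +15.6 in the first reaction and +0.1 kcal/mol in the second reaction: in the first reaction the vibrations give back a part of what the lost motion costs.

Back to our own pair, two molecules in one scheme and one in the other: the step from enthalpy to free energy is the higher for the reaction from two molecules, as in 100 of 100 pairs of this kind.

Two molecules that move and turn freely become one structure at the saddle point; motions of whole molecules become vibrations, entropy is lost, and at 298.15 K that loss raises the free-energy barrier.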